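You asked what this step does, and the drawing is the place to begin: `O=c1cc(CS(=O)(=O)c2cc[c:4]([I:2])cc2)c2ccccc2o1.[Cu:1]<-1(<-[n]2c(-c3[n]1cccc3)cccc2)[N:3]1C(=O)CCC1>>[Cu:1]<-1(<-[n]2ccccc2-c2[n]1cccc2)([N:3]1CCCC1=O)([c:4]1ccc(cc1)S(=O)(=O)Cc1c2c(oc(=O)c1)cccc2)[I:2]`. A neural network potential named OrbMol v2 produced both geometries and energies. Start at the far end of the first partner, the coumarin, a benzene ring fused to a lactone ring. One carbon of the lactone ring carries a methylene group, the methylene carries a sulfonyl group, and the sulfonyl group carries a benzene ring. Across that ring stands C4, with the iodine I2 bonded to it. The walk then reaches the second partner and its metal, Cu1. The ligands of Cu1 at the start include bipyridine and a deprotonated pyrrolidinone. The pyridine rings are joined to each other by a single bond, and N3 sits in its own ring next to a carbonyl carbon. Arrows in the drawing mark ligands that give both electrons of the bond.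

What happens here is an oxidative addition of an aryl halide to a neutral copper complex. As the drawing has it, Cu1-C4 and Cu1-I2 form, and C4-I2 breaks. The drawing leaves some questions open. How do the partners sit at the start? At the start the two molecules lie together as one complex, and at the start the aryl halide lies beside the complex and is not bound to Cu1, so the barrier holds its whole approach. What spin does the complex carry? The complex was taken as a singlet throughout.

How does the iodine travel from carbon to metal? At the transition state C4-I2 stands at 2.34 Å; it is 2.09 Å in the reactant form and 3.46 Å in the product form. What about the new contacts on Cu1? At the transition state Cu1-C4 is 2.08 Å, in the product form 1.89 Å. Cu1-I2 is 2.56 Å in the transition state and 2.60 Å in the product form. What happens to the angle at the metal? The angle C4-Cu1-I2 is 60° at the saddle and 99° in the product form. And how does N3 respond? Cu1-N3 runs from 1.96 Å at the transition state to 1.89 Å in the product form. At the saddle point the angle N3-Cu1-C4 is 97°, in the product form 76°.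

What does the step cost? OrbMol v2 approximates ωB97M-V/def2-TZVPD; a small network trained at that level on like steps corrected the electronic energies. Zero-point energy is left out of the electronic energies. The measure is gas-phase electronic energy, from the starting form. The climb is a 29.0 kcal/mol barrier. Just one starting conformer and arrangement of the partners was followed. The end lies 18.9 kcal/mol above the start. That leaves 10.1 kcal/mol for the reverse step.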